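Start at the reactant end of the path, where no bond has started to change and each of the two molecules is still whole. One is diazoacetone, `CC(=O)[CH:2]=[N+:8]=[N-:1]`; the other is cyclopentanethione, `C1CC[C:5](=[S:7])C1`, the sulfur analogue of cyclopentanone. The reaction as drawn is `CC(=O)[CH:2]=[N+:8]=[N-:1].C1CC[C:5](=[S:7])C1>>CC(=O)[C@H:2]1[N:8]=[N:1][C:5]2(CCCC2)[S:7]1`. The step drawn here, read from left to right, is a 1,3-dipolar cycloaddition of a diazo compound to a thiocarbonyl group.

Take the diazo compound atom by atom, the way one reads a reagent bottle before planning with it. C2 carries one hydrogen and an acetyl group, and a double bond joins it to N8. N8 carries the formal positive charge, and N1, at the end of the chain, carries the formal negative charge. In the other molecule, C5 belongs to a five-membered ring of carbons and has two methylene groups of that ring as neighbours. S7 is joined to C5 by a double bond and is bonded to nothing else.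

Now the changes. Two bonds form: C2-S7 and N1-C5. The two ends of the diazo chain each take one atom of the carbon-sulfur double bond, C2 bonding to sulfur and N1 bonding to carbon. C2-N8 drops to a single bond, and S7-C5 drops to a single bond. Nothing in the drawing comes apart, and all the atoms of both molecules end up in the one product. N8 and N1 are drawn with a double bond between them on both sides of the arrow, and the product drawing has no formal charges on them.

The product holds a new five-membered ring, running through C2, N8, N1, C5 and S7. C2 keeps its hydrogen and its acetyl group, has four different neighbours, and is drawn with a defined configuration. C5 carries no hydrogen: it is the spiro centre shared by the new ring and the original carbon ring, with the two methylene groups still beside it.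

At the saddle point the reacting atoms form a ring of five atoms, and the acetyl carbonyl group is s-cis to the reacting C2-N8 double bond. The calculation followed the path from that saddle point down to both ends, the complex on one side and the product on the other.

At B3LYP-D3(BJ)/def2-SVP in the gas phase: electronic energies, counted from the complex of the two partners; a bond's progress is the share made of its change in Wiberg bond order between the path's two ends. 18.2 kcal/mol up to the saddle point, -9.2 kcal/mol from end to end of the path. The saddle point in numbers: C2-S7 2.41 Å (bond order 0.36) and N1-C5 2.14 Å (bond order 0.38). There the two forming bonds have come 38% of their way on the mean; in its class, 56 steps computed alike, the median is 32% and eight of ten lie between 27% and 37%: this step lies at the upper edge of that span, within a point of its end. Cut in two at their median reaction energy, -22.0 kcal/mol, these steps part so: the more downhill half has its saddle points at a median of 28%, the other half at 36%: in this class the bonds have come less far at the saddle points of the more downhill steps; this step is of the less downhill half. Its class beside two others computed alike, in the order of their median reaction energies; each gives that median and the median of how far the bonds have come at the saddle points: 72 steps of the kind a diimide reduction of an alkyne: -89.3 kcal/mol, 15%; this step's own class, 56 steps: -22.0 kcal/mol, 32%; 77 steps of the kind a 1,3-dipolar cycloaddition of nitrous oxide to an alkene: +0.9 kcal/mol, 42%. Within 5 points of the median of this step's class: there lie eight of ten or more of its steps, and so much a next step of the class has to allow for; less far the more downhill that next step is. With the geometries unchanged, a better level, ωB97M-V/def2-TZVP, gives this step a reaction energy of -17.6 kcal/mol. At ωB97M-V/def2-TZVP the median reaction energy for this step's class would be about -30 kcal/mol in place of -22.0 kcal/mol. At ωB97M-V/def2-TZVP the median reaction energy for the 1,3-dipolar cycloaddition of nitrous oxide to an alkene would be about -5 kcal/mol in place of +0.9 kcal/mol, so over half of the steps counted for it are downhill, not uphill.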